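`[CH:7]#[N+:3][NH-:8].CC(=O)C1=CC(=O)[CH:1]=[CH:9]C1=O`

The bonds of this step change in a ring of five atoms at the saddle point, C7, N3, N8, C9 and C1, and the reaction as drawn runs `[CH:7]#[N+:3][NH-:8].CC(=O)C1=CC(=O)[CH:1]=[CH:9]C1=O>>CC(=O)C1=CC(=O)[C@@H:1]2[CH:7]=[N:3][NH:8][C@@H:9]2C1=O`. As drawn, from left to right, this step is a 1,3-dipolar cycloaddition of a nitrile imine to an alkene.

Take the nitrile imine `[CH:7]#[N+:3][NH-:8]` atom by atom. It is a chain of three heavy atoms. C7 carries one hydrogen and is drawn with a triple bond to N3. N3 bears the formal positive charge and has no hydrogen. N8 carries one hydrogen and the formal negative charge. Both ends of this chain, then, bear a hydrogen as their one substituent, and no carbon group stands on either of them.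

The alkene `CC(=O)C1=CC(=O)[CH:1]=[CH:9]C1=O` is a benzoquinone with an acetyl group on its ring. The six-membered ring holds two carbonyl groups, with two ring carbons between them on each side. One side is the reacting double bond, C1-C9, and each of these two carbons carries one hydrogen. The other side is a second ring double bond, with the acetyl group on one of its carbons and a hydrogen on the other. The ring carbonyl carbon bonded to C9 is also bonded to the ring carbon that bears the acetyl group, so that acetyl-bearing carbon stands two ring bonds from C9 and three from C1. The ring carbonyl carbon bonded to C1 has the hydrogen-bearing carbon of the second double bond as its other neighbour.

Now the changes. C7-C1 forms, and N8-C9 forms. In the same step C1-C9 drops to a single bond. C7-N3, triple as drawn in the nitrile imine, is drawn double in the product. N3-N8 is drawn single on both sides. The formal charges on N3 and N8 are gone from the product `CC(=O)C1=CC(=O)[C@@H:1]2[CH:7]=[N:3][NH:8][C@@H:9]2C1=O`, which holds a five-membered ring fused to the six-membered ring of the quinone. C7 ends up bonded to N3, C1 and its hydrogen, and N8 ends up bonded to N3, C9 and its hydrogen. C1 and C9 each keep their hydrogen and are drawn as stereocentres. The acetyl group, both ring carbonyl groups and the second ring double bond are drawn unchanged.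

A bond's progress is the share made of its change in Wiberg bond order from end to end of the path; the energies, electronic, in the gas phase, at B3LYP-D3(BJ)/def2-SVP, count from the complex of the two partners. 6.8 kcal/mol is the barrier, -47.8 kcal/mol the reaction energy. At the saddle point C7-C1 measures 2.28 Å (bond order 0.25) and N8-C9 measures 2.39 Å (bond order 0.21). On the mean the two forming bonds have come 24% of their way at the saddle point; the 273 steps of its class computed alike show a median of 23%, eight of ten between 19% and 26%: this step lies inside that span. Halved at the median of their reaction energies, -56.0 kcal/mol, these steps show a median of 22% at the saddle points of the more downhill half and of 25% in the other half: in this class the bonds have come less far at the saddle points of the more downhill steps; this step is of the less downhill half. From class to class: of the 87 classes computed alike, the third whose median reaction energies are the most downhill (-107.9 kcal/mol to -31.5 kcal/mol) has its classes' saddle points at a median of 27%, the middle third 39%, the third at the uphill end (-9.5 kcal/mol to +39.7 kcal/mol) 51%; this step's class, at -56.0 kcal/mol, is of the first third; for related steps textbooks know this direction, the more downhill the earlier the saddle point, as the Hammond postulate. Within 4 points of the median of this step's class: there lie eight of ten or more of its steps, and so much a next step of the class has to allow for; less far the more downhill that next step is.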